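In `C=C[C:8]#[N+:1][O-:4]` the nitrile oxide unit runs through C8, N1 and O4, with a vinyl group on C8, a formal positive charge on N1 and a formal negative charge on O4. In `C/[CH:5]=[N:6]/C` the carbon-nitrogen double bond joins C5, which carries a methyl group and a hydrogen, to N6, which carries a methyl group. The reaction as drawn is `C=C[C:8]#[N+:1][O-:4].C/[CH:5]=[N:6]/C>>C=C[C:8]1=[N:1][O:4][C@H:5](C)[N:6]1C`. The step drawn here, read from left to right, is a 1,3-dipolar cycloaddition of a nitrile oxide to an imine. Two bonds form: C8-N6 between the nitrile oxide carbon and the imine nitrogen, and O4-C5 between the oxygen and the imine carbon. C8-N1, drawn triple in the reactant, is drawn double in the product, and N6-C5 drops to a single bond. New in `C=C[C:8]1=[N:1][O:4][C@H:5](C)[N:6]1C` is a five-membered ring free of formal charges, in which C5 is a stereocentre and N6 is bonded to three carbons. Electronic energies in the gas phase, barriers from the separated molecules; both levels on geometries from B3LYP-D3(BJ)/def2-SVP. 12.2 kcal/mol at B3LYP/def2-SVP, 4.8 kcal/mol at B3LYP-D3(BJ)/def2-SVP: this step's barrier moves by -7.4 kcal/mol between the two. The 72 steps of its class computed alike show -7.6 kcal/mol in the median for that change, eight of ten between -8.8 kcal/mol and -5.9 kcal/mol: this step lies inside that span. Take the barrier at B3LYP/def2-SVP of a next step computed alike and add the median of its class; the barrier at B3LYP-D3(BJ)/def2-SVP should lie within 1.7 kcal/mol of that: in the class itself that held for eight of ten or more of the steps. With nothing added this step's barriers at B3LYP/def2-SVP and at B3LYP-D3(BJ)/def2-SVP lie 7.4 kcal/mol apart; the sum with the median, 4.6 kcal/mol, is 0.2 kcal/mol off, within the allowance. This step belongs to the 72 steps counted.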